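`[CH3:9][OH:6].COC[C:5](c1ccco1)=[O:4]>>[CH2:9]=[O:6].COC[C@H:5](c1ccco1)[OH:4]`

`[CH3:9][OH:6].COC[C:5](CC(C)C)=[O:4]>>[CH2:9]=[O:6].COC[C@H:5](CC(C)C)[OH:4]`

As drawn, from left to right, either reaction is an uncatalysed transfer of two hydrogens from an alcohol to a carbonyl group.

In both the 2-furyl member and the isobutyl member, the hydrogen source is the same molecule, methanol, and the ketone carries the same methoxymethyl group on its carbonyl carbon C5. In methanol, carbon C9 holds H9 and oxygen O6 holds H6. In the ketone, C5 is double-bonded to O4. The same two bonds form and the same two break in both reactions. H9 moves from carbon to carbon: H9-C9 breaks and H9-C5 forms. H6 moves from oxygen to oxygen: O6-H6 breaks and H6-O4 forms. C9-O6 rises to a double bond, and C5-O4 drops to a single bond. The one group that changes is the second carbon group on C5, so it sits directly on an atom that gains a bond. In the 2-furyl member, this group is a five-membered furan ring, joined through the ring carbon next to the ring oxygen. In the isobutyl member, it is a branched group of four carbons, joined through its methylene end. Methanol becomes formaldehyde in both reactions. Each ketone becomes a secondary alcohol, with C5 drawn as a stereocentre bearing H9 and the hydroxyl group.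

Both members' barriers are counted from the separated molecules; the barriers are told in electronic energy, all of them at B3LYP-D3(BJ)/def2-SVP; each structure is the one optimised in the gas phase, and the solvent model is laid on it by a single point; which barrier is the lower is said only for gaps over 1.0 kcal/mol.

In the gas phase one finds a barrier of 24.6 kcal/mol for the 2-furyl member and of 22.3 kcal/mol for the isobutyl member: the isobutyl member has the lower one, by 2.3 kcal/mol.

The 2-furyl member comes to a barrier of 26.5 kcal/mol in a conductor-like polarizable continuum model of toluene, the isobutyl member to one of 23.7 kcal/mol: the two lie 2.8 kcal/mol apart, and the isobutyl member has the lower barrier.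

The 2-furyl member's barrier moves by +1.9 kcal/mol from the gas phase to the conductor-like model of toluene, the isobutyl member's by +1.4 kcal/mol: the gap (the isobutyl member's barrier less the 2-furyl member's) goes from -2.3 kcal/mol to -2.8 kcal/mol and so moves by 0.5 kcal/mol.

Across 250 counted pairs of 226 reactions in this class, a gap moves by 0.2 kcal/mol in the median where a barrier moves by 1.4 kcal/mol (sizes alone), and by 0.5 kcal/mol or less in eight pairs of ten; 136 of the pairs have a gap that is called in the gas phase: in the conductor-like model of toluene the order is kept in 121 of these, turned round in none and too close to call in 15; this pair is one of those counted.

For a further pair of this class, take the gap in the gas phase as the estimate of the gap in the conductor-like model of toluene, usually to within 0.5 kcal/mol; a single barrier is another matter: its median move, 1.4 kcal/mol, is at least twice the gap's, 0.2 kcal/mol; these numbers are on the change of medium alone, not on how true the continuum model is.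

This pair's own move of the gap, 0.5 kcal/mol, lies within the 0.5 kcal/mol of eight in ten; the order of the two holds, with the isobutyl member the lower in the gas phase as in the conductor-like model of toluene.

How often such an estimate holds was counted on some computed cases of the class; for further cases it may hold less often.

On the same geometries the more reliable ωB97M-V/def2-TZVP gives gas-phase barriers of 32.9 kcal/mol for the 2-furyl member and 31.3 kcal/mol for the isobutyl member.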